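Let us begin with what stands on the board. The reactant is `C/[C:2]([O:9][CH:4]=O)=[CH:1]\N`. C2 carries a methyl group and the oxygen O9, and it is double-bonded to C1. C1 carries an amino group and one hydrogen. O9 holds the formyl carbon C4, which has its own carbonyl oxygen and a hydrogen. The product is `C[C:2](=[O:9])[CH:1](N)[CH:4]=O`: here the formyl group sits on C1, and C1 lies between two carbonyl groups while keeping its nitrogen.

Now we set the two drawings side by side and list the changes. C4-C1 forms. C4-O9 breaks. C2-O9 rises to a double bond. C2-C1 drops to a single bond. The formyl group changes its seat from oxygen to carbon, and the four atoms C1, C2, O9 and C4 make up a ring of four at the saddle point.

What do we want to know about that ring? How long are the two bonds to C4 there? How far has each come? And what has become of the two bonds that only change their order?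

For the distances, the calculation gives 2.06 Å for C4-C1 and 1.75 Å for C4-O9 at the transition state. A word on our measures: bond orders are Wiberg bond orders in the IAO basis and charges are IAO charges, at B3LYP-D3(BJ)/def2-SVP on the data set's geometries. On how far each has come, the calculation says that C4-C1 has made 38% of its change in bond order at the transition state, and that C4-O9 has made 54% of its change in bond order. For the backbone of the ring it gives C2-O9 with a bond order of 1.30 and C2-C1 with a bond order of 1.29.

Does the saddle point look like the reactant or like the product? From the calculation, on average the two forming and breaking bonds stand at 46% of their change in bond order at the transition state, and this is a central transition state.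

How is the charge spread over the migrating carbon and its two neighbours? The calculation puts C4 with a charge of 0.31 e at the transition state, O9 with a charge of -0.43 e and C1 with a charge of -0.16 e.

Only now do we ask about heights. Our convention is this: unless something else is named, an energy here is an electronic energy at B3LYP-D3/TZVP in the gas phase, and a barrier is counted from the reactant as the data set optimised it on its own. The energies are the RGD1 data set's own, at B3LYP-D3/TZVP; the set assigned the saddle point to this reaction with a trained classifier and reports no path followed from it at a DFT level; bond orders and charges are ours, at B3LYP-D3(BJ)/def2-SVP on the data set's geometries. For the climb into the four-membered ring the calculation gives a barrier of 47.9 kcal/mol in electronic energy at B3LYP-D3/TZVP in the gas phase (above the reactant as the data set optimised it on its own). How do the two sides compare? The calculation gives a reaction energy of -2.1 kcal/mol in electronic energy at B3LYP-D3/TZVP in the gas phase (between the molecules of the two sides, each as the data set optimised it on its own). For the way back, formyl from carbon to oxygen, it gives a reverse barrier of 50.0 kcal/mol in electronic energy at B3LYP-D3/TZVP in the gas phase (above the product as the data set optimised it on its own).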